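How high is the barrier for `COC(=O)C[C:3]1=[CH:8][C@@:7](C)([C:5](=O)OC)[CH:6]=[CH:2]1>>COC(=O)C[C:3]1=[CH:2][C@H:6]([C:5](=O)OC)[C:7](C)=[CH:8]1`, and what does its transition state look like?

On seeing these structures, the forecaster thought the ester group would migrate around the ring. Let us read the drawing with that thought in mind. The ring in the reactant has five carbons. C7 is the quaternary ring carbon: it carries a methyl group and the ester group, whose carbonyl carbon is C5, and it sits between C8 and C6. C3-C8 and C6-C2 are drawn double, and C3 carries a side chain with a second ester group. In the product C5 is bonded to C6, C6 keeps its hydrogen, and the methyl group stays on C7.

Which bonds must change? C5-C7 breaks and C5-C6 forms. C3-C8 and C6-C2 drop to a single bond, while C2-C3 and C7-C8 rise to a double bond.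

As drawn, from left to right, this step is a [1,5]-sigmatropic shift of an acyl group around a cyclopentadiene ring.

Although the group would move only to the next carbon, the forecaster reasoned that the electrons would run the long way round through C8, C3 and C2. The forecaster pictured C5 bridging C6 and C7 at the transition state. C5 should sit at roughly equal distance from both carbons, with both partial bonds long. The forecaster expected the breaking C5-C7 to be slightly shorter than the forming C5-C6. The forecaster concluded that the transition state would be central. For the height, the forecaster argued that the carbonyl pi system could overlap with the orbital developing on the ring, so an ester group should migrate with a lower barrier than a hydrogen; that ranking is mistaken, as a hydrogen normally migrates more readily than an ester group in such shifts.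

Now for the calculation, and let us go through it slowly. The transition state carries a single imaginary frequency of 611i cm-1. Take the bond that breaks. The reactant end of the path has a C5-C7 distance of 1.54 Å at the reactant end of the path. The optimised transition state has a C5-C7 distance of 1.88 Å at the transition state; the forecast of 2.10 Å for C5-C7 is 0.22 Å longer than the calculated value.

Now take the new bond. The product end of the path has a C5-C6 distance of 1.52 Å at the product end of the path. The transition state has a C5-C6 distance of 1.85 Å at the transition state; the forecast of 2.15 Å for C5-C6 is 0.30 Å longer than the calculated value.

With the geometry in hand, we can ask about the height of the climb. The level is ωB97M-V/def2-TZVP//B3LYP-D3(BJ)/def2-SVP in the gas phase and the energies are given in electronic energy, unless something else is named; a barrier is counted from the minimum at the reactant end of the path. The calculation gives a barrier in electronic energy above the minimum at the reactant end of the path at ωB97M-V/def2-TZVP//B3LYP-D3(BJ)/def2-SVP in the gas phase that comes to 29.5 kcal/mol; the blind forecast of 30.0 kcal/mol for the barrier in electronic energy above the minimum at the reactant end of the path at ωB97M-V/def2-TZVP//B3LYP-D3(BJ)/def2-SVP in the gas phase lies 0.5 kcal/mol over the calculated value and counts as a hit. For the step as a whole, the computed result is a reaction energy in electronic energy between the minima at the two ends of the path at ωB97M-V/def2-TZVP//B3LYP-D3(BJ)/def2-SVP in the gas phase that comes to -2.6 kcal/mol.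

Next comes the electronic side of the picture. Bond orders are Wiberg bond orders in the IAO basis and charges are IAO charges, at B3LYP-D3(BJ)/def2-SVP. The two bonds at C5 appear as C5-C6 with a bond order of 0.46 at the transition state and C5-C7 with a bond order of 0.43. Around the ring, the transition state has C7-C8 with a bond order of 1.32 beside C2-C3 with a bond order of 1.40. The other ring pair shows C6-C2 with a bond order of 1.34 and C3-C8 with a bond order of 1.41.

The charges deserve a look as well, each atom in its two places. The migrating carbon has a charge of 0.51 e on C5 at the reactant end of the path and a charge of 0.52 e on C5 at the transition state. Its old neighbour has a charge of -0.01 e on C7 at the reactant end of the path and a charge of 0.02 e on C7 at the transition state. Its new neighbour has a charge of -0.14 e on C6 at the reactant end of the path and a charge of -0.15 e on C6 at the transition state.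

Look at the motion itself next. C5-C6 makes up 54% of the stretching of the two forming and breaking bonds in the imaginary mode, and C5-C7 makes up 46% of the stretching of the two forming and breaking bonds in the imaginary mode. Along the path the bonds change in one stage.

That leaves your second question, the look of the transition state. How far have the two bonds come there? C5-C6 stands at 48% of its change in bond order at the transition state, and C5-C7 stands at 53% of its change in bond order. On average the two forming and breaking bonds stand at 51% of their change in bond order. The blind forecast that the transition state would be central holds: this is a central transition state.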